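Begin with what the forecaster could see, and what it could not. It had the structures, the bonds that change, the level of theory and the medium, and you start with the structures and those bonds too. It had no number from the calculation, and for now neither do you. Here is the reaction as drawn: `C[Si:4]Sc1ccccc1.C[SiH3:3]>>C[Si@@H:4](Sc1ccccc1)[SiH2:3]C`. As drawn, from left to right, this step is an insertion of a silylene into the Si-H bond of a hydrosilane. The silylene in this step bears a hetero atom on its silicon. Before we go on, name the two sides: partner A is `C[Si:4]Sc1ccccc1`, which bears Si4, and partner B is `C[SiH3:3]`, which bears Si3 and H3.

Now read the drawing with me. What is attached to Si4? It has a methyl carbon and a sulfur, and that sulfur bears a phenyl ring. So Si4 has two neighbours on the left of the arrow and four on the right. What does Si3 carry? It has a methyl carbon and three hydrogens, and H3 is one of those hydrogens. Which bonds have to change? Si3-H3 breaks, Si4-H3 forms and Si4-Si3 forms, all in the same step.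

Put yourself in the forecaster's place and ask how that would happen. The forecaster pictured Si4 with a lone pair and an empty p orbital. To the forecaster, Si3-H3 was a good target for that empty orbital. The forecaster assumed the orbital would reach first toward the bonding pair of Si3-H3. H3 should then slide over to Si4, and the lone pair of Si4 should build the new Si4-Si3 bond. With that attack in the lead, the forecaster concluded that the transition state would be early. Si4-Si3 should still be long at that point, and Si3-H3 should be only modestly stretched.

And the height of the barrier? The forecaster reasoned that the sulfur lone pair would donate into the empty orbital and blunt the silylene. The electronic barrier should therefore stay low without vanishing. The cost of bringing two molecules together should then come on top of it in the free energy.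

With those expectations on the board, open the calculation and take the geometry one bond at a time. Where do the two silicon atoms end up? The path closes with Si4-Si3 at 2.35 Å at the product end of the path, and the saddle point has Si4-Si3 at 2.40 Å at the transition state. The forecast of 2.80 Å for Si4-Si3 was 0.40 Å too long.

Now turn to the bond that breaks. The path opens with Si3-H3 at 1.50 Å at the reactant end of the path and reaches Si3-H3 at 1.76 Å at the transition state. On this bond, the forecast of 1.68 Å for Si3-H3 was 0.08 Å too short, which counts as a hit.

That leaves the third bond, the one that H3 moves into. The optimised structure has Si4-H3 at 1.69 Å, on the way to Si4-H3 at 1.50 Å at the product end of the path. Set the two bonds to H3 side by side and you see that Si4-H3 at the transition state, 1.69 Å, is shorter than Si3-H3, 1.76 Å.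

Lengths alone make it hard to compare bonds of different kinds, so how do you place the saddle point along the path? You use bond orders, and the bond orders are of Wiberg's kind, in the IAO basis and the charges are IAO charges, at B3LYP-D3(BJ)/def2-SVP. At the saddle point you find Si4-Si3 with a bond order of 0.63 at the transition state, Si4-H3 with a bond order of 0.58 and Si3-H3 with a bond order of 0.36. Measured against the whole change, Si4-Si3 has covered 66% of the way to its product bond order. For the two bonds to H3, Si4-H3 has covered 61% of the way to its product bond order, and Si3-H3 has covered 61% of the way to its product bond order. On average the three forming and breaking bonds stand at 63% of their change in bond order. The blind forecast that the transition state would be early does not hold: this is a late transition state. As for the course of the path, the path runs in one stage.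

What happens to the electrons meanwhile? Between the two molecules, partner A has taken up 0.10 e of charge at the transition state, and partner B has given up 0.10 e of charge at the transition state. At Si4 the path opens with Si4 with a charge of 0.35 e at the reactant end of the path, and the saddle point has Si4 with a charge of 0.31 e at the transition state. At H3 the path opens with H3 with a charge of -0.14 e at the reactant end of the path, and the saddle point has H3 with a charge of -0.08 e at the transition state.

Next come the energies, and what follows is free energy (harmonic, 1 M) at ωB97M-V/def2-TZVP on geometries from B3LYP-D3(BJ)/def2-SVP in the gas phase wherever nothing else is named, with each barrier counted from the separated molecules. What does it cost to bend each molecule into its saddle-point shape? Here the electronic distortion energy of partner B at B3LYP-D3(BJ)/def2-SVP in the gas phase, 21.6 kcal/mol, is larger than that of partner A, 4.5 kcal/mol. Against that cost stands an electronic interaction energy of -18.2 kcal/mol between the two distorted partners at the transition state at B3LYP-D3(BJ)/def2-SVP in the gas phase.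

Where does the step finish? For the whole step, the calculation has a reaction energy in free energy (harmonic, 1 M) between the separate, relaxed molecules of the two sides at ωB97M-V/def2-TZVP//B3LYP-D3(BJ)/def2-SVP in the gas phase that comes to -27.6 kcal/mol.

And how high is the pass on the way there? Start with a barrier in electronic energy above the separated molecules at B3LYP-D3(BJ)/def2-SVP in the gas phase that comes to 7.8 kcal/mol. Then comes a barrier in free energy (harmonic, 1 M) above the separated molecules at ωB97M-V/def2-TZVP//B3LYP-D3(BJ)/def2-SVP in the gas phase that comes to 16.0 kcal/mol. The blind forecast of 14.0 kcal/mol for the barrier in free energy (harmonic, 1 M) above the separated molecules at ωB97M-V/def2-TZVP//B3LYP-D3(BJ)/def2-SVP in the gas phase was 2.0 kcal/mol too low, which counts as a hit.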